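Which bonds have to be made and broken in `C[C:3]1=[C:9](C=O)[C@H:5]2[C:4](C(F)(F)F)=[CH:10][C@@H:1]1[C:7](=O)[O:11]2>>O=[C:7]=[O:11].C[c:3]1[cH:1][cH:10][c:4](C(F)(F)F)[cH:5][c:9]1C=O`? As drawn, from left to right, this step is a retro-Diels-Alder loss of carbon dioxide from the bicyclic adduct of a 2-pyrone and an alkyne. Two bonds break, C1-C7 and C5-O11, and no pair of atoms that stands apart on the left is bonded on the right.

What is the one molecule on the left? Its carbon skeleton is a six-membered ring with two carbon-carbon double bonds, and a cyclic ester link spans that ring.

Where does the link attach? C1 and C5 are the bridgeheads, and each carries one hydrogen. C1 is bonded to the carbonyl carbon C7, C5 is bonded to the ester oxygen O11, and C7 and O11 are bonded to each other.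

What sits on the double bonds? C3-C9 is one of them, with a methyl group on C3 and a formyl group on C9. C10-C4 is the other, with a hydrogen on C10 and the trifluoromethyl group on C4. C3 and C10 are both bonded to C1, while C9 and C4 are both bonded to C5.

What stands on the right? There are two molecules. One is `O=[C:7]=[O:11]`, carbon dioxide, built from C7, O11 and the carbonyl oxygen of the ester, and O11-C7 rises to a double bond. The other is `C[c:3]1[cH:1][cH:10][c:4](C(F)(F)F)[cH:5][c:9]1C=O`, a benzaldehyde whose benzene ring is the carbon ring of the reactant. In it, C1 and C5 each have three neighbours in place of four.

By reaction energy is meant the difference between the separate, relaxed molecules of the two sides; the energies are electronic, in the gas phase; both levels are run on one set of geometries, from B3LYP-D3(BJ)/def2-SVP. For this step the calculation gives a reaction energy of -45.5 kcal/mol at B3LYP-D3(BJ)/def2-SVP and of -51.2 kcal/mol at B3LYP-D3(BJ)/def2-TZVP: the reaction energy shifts by -5.7 kcal/mol. For this class (367 counted steps), the median shift is -5.2 kcal/mol and eight of ten fall between -6.1 kcal/mol and -4.8 kcal/mol; this step is among those counted and lies inside that span. On a further step of the class, the estimate of the reaction energy at B3LYP-D3(BJ)/def2-TZVP is the value at B3LYP-D3(BJ)/def2-SVP less 5.2 kcal/mol, allowing 0.9 kcal/mol, that span's farthest reach from its median; what the margin covers is the shift's spread among the counted steps, not the error of either level. For this step the rule yields -45.5 kcal/mol less 5.2 kcal/mol, that is -50.7 kcal/mol; at B3LYP-D3(BJ)/def2-TZVP the calculation gives -51.2 kcal/mol; the two values lie 0.5 kcal/mol apart, inside the margin. On the same geometries the more reliable ωB97M-V/def2-TZVP gives this step a reaction energy of -42.9 kcal/mol.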